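Read the reactant `C=[C:3]([CH2:5]N)[C@H:9](C)[CH:8]=O` as drawn. C3 is an alkene carbon that carries a terminal methylene group, the aminomethyl carbon C5 and the stereocentre C9. C9 bears a methyl group and the aldehyde carbon C8. The products are the allene `C=[C:3]=[CH:9]C` and the amino aldehyde `N[CH2:5][CH:8]=O`. Three bonds have to change as drawn: C5-C8 forms, C9-C8 breaks, and C5-C3 breaks. C9-C3 rises to a double bond, which gives the allene. The four reacting carbons, C5, C3, C9 and C8, make up a ring of four atoms at the transition state.

The forecaster reasoned that a saturated carbon handed over within a ring of four atoms would be an unfavourable kind of process. The forecaster argued that C8 would have to accept C5 while giving up C9, so the barrier should be very high by the standard of ordinary pericyclic steps. The forecaster thought that the amino group and the methyl group would change this picture only slightly. On geometry, the forecaster reasoned that C5-C3 should be stretched considerably, since a plain single bond would have to give up much of its bond order before C5 could swing toward C8. It reasoned that C5-C8 should be the longer of the two, because C8 would only be beginning to rehybridise. The forecaster concluded that the breaking C5-C3 would be further along than the forming C5-C8.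

The RGD1 data set reports no path followed from this saddle point at a DFT level; it assigned the saddle point to this reaction with a trained classifier. The saddle point and the energies are the set's: electronic energies at B3LYP-D3/TZVP in the gas phase, each side as the set optimised it, each molecule on its own. Ours, at B3LYP-D3(BJ)/def2-SVP on the set's geometries, are the bond orders (Wiberg, IAO basis) and the IAO charges.

How long are the three bonds at the saddle point? The calculation gives 1.94 Å for C5-C8 and 1.70 Å for C9-C8 and 2.45 Å for C5-C3 at the transition state. On the forming bond: the forecast of 2.25 Å for C5-C8 came out 0.31 Å too long. On the bond from the migrating carbon to the alkene carbon: the forecast of 2.15 Å for C5-C3 came out 0.30 Å too short.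

How far has each bond come? In bond-order terms, C5-C3 has made 80% of its change in bond order, and C5-C8 has made 52% of its change in bond order. For the bond to the aldehyde carbon, C9-C8 has made 33% of its change in bond order. On the two bonds at C5: the blind forecast that C5-C3 would be further along than C5-C8 at the transition state holds: C5-C3 is further along than C5-C8 at the transition state. On the position of the saddle point, the transition state is central.

How high is the climb? The calculation gives a 98.2 kcal/mol barrier above the reactant. On that height: the blind forecast of 65.0 kcal/mol for the barrier came out 33.2 kcal/mol too low. Comparing the two sides, the calculation gives a reaction energy of 30.9 kcal/mol. For the way back, the calculation gives a 67.3 kcal/mol reverse barrier above the separate products.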